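Could you walk me through `C[C@:4]12[C@H]([N+](=O)[O-])[C@H](C3CC3)[C@H:3]([CH:2]=[N:6]1)[N:7]=[N:1]2>>C[C:4]1=[N:6][CH:2]=[CH:3][C@@H](C2CC2)[C@H]1[N+](=O)[O-].[N:7]#[N:1]`: which bonds change, and how high is the climb?

Start with the bonds that have to be made and broken. Two bonds break, C4-N1 and N7-C3, and as drawn no new bond joins atoms that were apart. Now read the reactant, `C[C@:4]12[C@H]([N+](=O)[O-])[C@H](C3CC3)[C@H:3]([CH:2]=[N:6]1)[N:7]=[N:1]2`, slowly. C4 carries the methyl group and C3 carries a hydrogen, and three bridges of two atoms each link these two carbons. One bridge is N1 and N7, joined by a double bond. A second is N6 and C2, also joined by a double bond. The third is a pair of saturated carbons, one bearing the nitro group and the other the cyclopropyl group, with the nitro carbon on C4 and the cyclopropyl carbon on C3.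

As drawn, from left to right, this step is a retro-Diels-Alder loss of dinitrogen from the bicyclic adduct of an azine and an alkene.

With C4-N1 and N7-C3 cut, N1 and N7 leave as `[N:7]#[N:1]`, while the other two bridges stay behind in the six-membered ring of `C[C:4]1=[N:6][CH:2]=[CH:3][C@@H](C2CC2)[C@H]1[N+](=O)[O-]`. In that ring C4-N6 rises to a double bond, C3-C2 rises to a double bond and C2-N6 drops to a single bond. N1-N7 becomes the triple bond of dinitrogen.

Now for the path itself. What follows is electronic energy at B3LYP-D3(BJ)/def2-SVP in the gas phase wherever nothing else is named, with each barrier counted from the minimum at the reactant end of the path. The bond orders are of Wiberg's kind, in the IAO basis.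

Where does the transition state lie? The transition state lies at 24% of the stretch of the path in which the bonds change. Turn to C4-N1 and N7-C3: at 24% of the stretch of the path in which the bonds change the electronic energy at B3LYP-D3(BJ)/def2-SVP in the gas phase is 6.2 kcal/mol above the minimum at the reactant end of the path, with C4-N1 at 1.84 Å (bond order 0.55), N7-C3 at 1.80 Å (0.60).

How high is the climb? The calculation gives a 6.2 kcal/mol barrier in electronic energy above the minimum at the reactant end of the path at B3LYP-D3(BJ)/def2-SVP in the gas phase. Beside it stands a 9.8 kcal/mol barrier in electronic energy above the minimum at the reactant end of the path at ωB97M-V/def2-TZVP//B3LYP-D3(BJ)/def2-SVP in the gas phase.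

How does that place the transition state on the scale from early to late? Judged by how far the bond changes have come at the transition state, 37% on average (under 40% early, over 60% late), the transition state is early; the per cent of the stretch says where it lies on the way, which is another measure.

Do C4-N1 and N7-C3 change together, or one after the other? Along the path C4-N1 and N7-C3 change together. And how far along is each at the transition state? At the transition state, C4-N1 and N7-C3 are about equally far along.

Next, check C4-N1 and N7-C3 once more: at 77% of the stretch of the path in which the bonds change the electronic energy at B3LYP-D3(BJ)/def2-SVP in the gas phase is 15.6 kcal/mol below the minimum at the reactant end of the path, with C4-N1 at 2.33 Å (bond order 0.09), N7-C3 at 2.36 Å (0.10).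

At 77% of that stretch the path is not yet at its end: the energy there lies 20.2 kcal/mol above the minimum at the product end of the path. The calculation finds a reaction energy in electronic energy between the minima at the two ends of the path at B3LYP-D3(BJ)/def2-SVP in the gas phase that comes to -35.8 kcal/mol.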